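`CS(=O)(=O)[N:8]=[N+:9]=[N-:2].Brc1ccc([C:5]#[CH:4])cc1`

Let us look at what sits on the board. A methanesulfonyl group is bonded to N8, the end of the azide chain that runs N8, N9, N2. On the alkyne, a para-bromophenyl ring is bonded to C5, and C4 carries a hydrogen. We write the step out as drawn: `CS(=O)(=O)[N:8]=[N+:9]=[N-:2].Brc1ccc([C:5]#[CH:4])cc1>>CS(=O)(=O)[n:8]1[n:9][n:2][c:5](-c2ccc(Br)cc2)[cH:4]1`.

As drawn, from left to right, this step is a 1,3-dipolar cycloaddition of an azide to an alkyne.

Two bonds form, N8-C4 and N2-C5. The product carries a five-membered ring.

What might we have said from the drawing alone? The forecaster reasoned that the methanesulfonyl group would pull electron density out of the azide. The forecaster argued that such an azide would pair well with the aryl alkyne. A cost was expected as well, from the azide bending and both partners losing some conjugation. The forecaster reasoned that trading one pi bond of each partner for two new bonds would make the step run downhill. A new aromatic ring was expected to add to that.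

Now we need an energy scale. Unless something else is named, an energy here is an electronic energy at ωB97M-V/def2-TZVP on geometries from B3LYP-D3(BJ)/def2-SVP in the gas phase, and a barrier is counted from the separated molecules.

How high is the climb? The calculation gives a barrier of 20.9 kcal/mol in electronic energy above the separated molecules at ωB97M-V/def2-TZVP//B3LYP-D3(BJ)/def2-SVP in the gas phase. The blind forecast of 22.0 kcal/mol for the barrier in electronic energy above the separated molecules at ωB97M-V/def2-TZVP//B3LYP-D3(BJ)/def2-SVP in the gas phase lies 1.1 kcal/mol over the calculated value and counts as a hit.

Let us walk through the kinds of energy. With the zero-point term included, we write a barrier of 21.5 kcal/mol in electronic energy with zero-point energy above the separated molecules at ωB97M-V/def2-TZVP//B3LYP-D3(BJ)/def2-SVP in the gas phase. Enthalpy gives a barrier of 21.3 kcal/mol in enthalpy above the separated molecules at ωB97M-V/def2-TZVP//B3LYP-D3(BJ)/def2-SVP in the gas phase. Next on the board is a barrier of 33.4 kcal/mol in free energy (harmonic, 1 atm) above the separated molecules at ωB97M-V/def2-TZVP//B3LYP-D3(BJ)/def2-SVP in the gas phase. The Grimme treatment of the low modes gives a barrier of 34.9 kcal/mol in free energy (low modes after Grimme, 1 atm) above the separated molecules at ωB97M-V/def2-TZVP//B3LYP-D3(BJ)/def2-SVP in the gas phase.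

A standard state is the reference concentration of each dissolved species at which its free energy is quoted. On the molar standard state, we write a barrier of 31.5 kcal/mol in free energy (harmonic, 1 M) above the separated molecules at ωB97M-V/def2-TZVP//B3LYP-D3(BJ)/def2-SVP in the gas phase. With the Grimme low modes on that same state, we reach a barrier of 33.0 kcal/mol in free energy (low modes after Grimme, 1 M) above the separated molecules at ωB97M-V/def2-TZVP//B3LYP-D3(BJ)/def2-SVP in the gas phase.

Now we hold the structures still and change the level. Keeping the structures of the saddle point and of the minima on both sides as B3LYP-D3(BJ)/def2-SVP gave them, the barrier in electronic energy above the separated molecules in the gas phase is 14.9 kcal/mol at B3LYP-D3(BJ)/def2-SVP, 20.0 kcal/mol at B3LYP/6-31G(d), 15.0 kcal/mol at PBE0-D3(BJ)/def2-SVP, 18.4 kcal/mol at PBE0-D3(BJ)/def2-TZVP and 20.9 kcal/mol at ωB97M-V/def2-TZVP. Taking the shifts one at a time, in electronic energy in the gas phase, the change from B3LYP-D3(BJ)/def2-SVP to B3LYP/6-31G(d)//B3LYP-D3(BJ)/def2-SVP raises the barrier, counted from the separated molecules, by 5.1 kcal/mol. Next on our list, in electronic energy in the gas phase, the change from B3LYP-D3(BJ)/def2-SVP to PBE0-D3(BJ)/def2-SVP//B3LYP-D3(BJ)/def2-SVP moves the barrier, counted from the separated molecules, by 0.1 kcal/mol, which counts as about the same. Then, with the bigger basis on the same functional, in electronic energy in the gas phase, the change from B3LYP-D3(BJ)/def2-SVP to PBE0-D3(BJ)/def2-TZVP//B3LYP-D3(BJ)/def2-SVP raises the barrier, counted from the separated molecules, by 3.5 kcal/mol.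

Solvent comes last, and going from the gas phase to a conductor-like polarizable continuum model of acetonitrile at B3LYP-D3(BJ)/def2-SVP, in electronic energy, raises the barrier, counted from the separated molecules, by 2.6 kcal/mol. Staying with that solvent, going from the gas phase to the SMD (solvation model based on density) continuum model of acetonitrile at B3LYP-D3(BJ)/def2-SVP, in electronic energy, raises the barrier, counted from the separated molecules, by 1.3 kcal/mol. Turning to the other solvent, going from the gas phase to a conductor-like polarizable continuum model of toluene at B3LYP-D3(BJ)/def2-SVP, in electronic energy, raises the barrier, counted from the separated molecules, by 1.5 kcal/mol. With its second model, going from the gas phase to the SMD (solvation model based on density) continuum model of toluene at B3LYP-D3(BJ)/def2-SVP, in electronic energy, moves the barrier, counted from the separated molecules, by 0.2 kcal/mol, which counts as about the same.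

Where does the step lead? We find a -62.5 kcal/mol reaction energy in electronic energy between the minima at the two ends of the path at ωB97M-V/def2-TZVP//B3LYP-D3(BJ)/def2-SVP in the gas phase. We also note a -61.1 kcal/mol reaction energy in electronic energy between the minima at the two ends of the path at B3LYP-D3(BJ)/def2-SVP in the gas phase. The two sides show a -66.7 kcal/mol reaction energy in electronic energy between the separate, relaxed molecules of the two sides at ωB97M-V/def2-TZVP//B3LYP-D3(BJ)/def2-SVP in the gas phase. The blind forecast of -52.0 kcal/mol for the reaction energy in electronic energy between the separate, relaxed molecules of the two sides at ωB97M-V/def2-TZVP//B3LYP-D3(BJ)/def2-SVP in the gas phase lies 14.7 kcal/mol over the calculated value.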